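`CCC(=O)/[CH:4]=[CH:9]/[CH2:1][Si:5](F)(F)F`

B: What does one changed group on C4 do to the barrier of this step?

A: We have two reactions to read. The propanoyl member is `CCC(=O)/[CH:4]=[CH:9]/[CH2:1][Si:5](F)(F)F>>CCC(=O)[C@H:4]([CH:9]=[CH2:1])[Si:5](F)(F)F`, and the 4-methylphenyl member is `Cc1ccc(/[CH:4]=[CH:9]/[CH2:1][Si:5](F)(F)F)cc1>>Cc1ccc([C@H:4]([CH:9]=[CH2:1])[Si:5](F)(F)F)cc1`.

B: Read them for me. What changes in the drawings?

A: Si5 starts on C1 and ends on C4, carrying its three fluorines. Si5-C4 forms and Si5-C1 breaks in the same step. C9-C4 drops to a single bond and C1-C9 rises to a double bond.

B: And where does the difference between the two sit?

A: On C4 itself, the carbon that gains the bond to Si5. One member has a propanoyl group there, joined through its carbonyl carbon. The other has a 4-methylphenyl ring, joined through a ring carbon. Everything else is identical.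

B: Then two questions are open. Does the barrier move at all, and what do the reacting atoms look like at each transition state?

A: The barrier comes first. Unless something else is named, an energy here is an electronic energy at ωB97M-V/def2-TZVP on geometries from B3LYP-D3(BJ)/def2-SVP in the gas phase and a barrier is counted from the minimum at the reactant end of the path. In the calculation, from the 4-methylphenyl member to the propanoyl member the barrier in electronic energy above the minimum at the reactant end of the path at ωB97M-V/def2-TZVP//B3LYP-D3(BJ)/def2-SVP in the gas phase goes down by 5.5 kcal/mol, from 47.5 kcal/mol to 42.0 kcal/mol.

B: Now the transition states. The changed group stands on C4. How does Si5-C4 compare with Si5-C1 in each member?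

A: By bond order is meant the Wiberg bond order in the IAO basis, by charge the IAO charge, at B3LYP-D3(BJ)/def2-SVP. At the transition state of the propanoyl member, Si5-C1 is further along than Si5-C4, and Si5-C1 is further along than Si5-C4 at the transition state of the 4-methylphenyl member.

B: And the position on the path, across the pair?

A: The transition state is central in both members, and the two members are about the same in the mean share of their change in bond order that the two forming and breaking bonds have made, the charge on Si5 and the synchronicity, all at the transition state.

B: What separates them at the reacting carbons? Start with the charge on C4, the carbon bearing the group.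

A: At that carbon, the charge on C4 at the transition state of the propanoyl member, -0.36 e, is more negative than that at the transition state of the 4-methylphenyl member, -0.30 e.

B: And C1, at the other end of the chain, the carbon that Si5 is leaving?

A: There, the charge on C1 at the transition state of the propanoyl member, -0.42 e, is more positive than that at the transition state of the 4-methylphenyl member, -0.45 e.

B: Where does the step end, once Si5 sits on C4?

A: For the finished shift, the reaction energy in electronic energy between the minima at the two ends of the path at ωB97M-V/def2-TZVP//B3LYP-D3(BJ)/def2-SVP in the gas phase for the propanoyl member, 3.7 kcal/mol, is lower than that for the 4-methylphenyl member, 5.3 kcal/mol.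

B: How far does the barrier difference hang on the method? Give me the numbers from the method used for the geometries.

A: The propanoyl member then has a barrier for the propanoyl member of 41.6 kcal/mol in electronic energy above the minimum at the reactant end of the path at B3LYP-D3(BJ)/def2-SVP in the gas phase, and the 4-methylphenyl member has a barrier for the 4-methylphenyl member of 47.2 kcal/mol in electronic energy above the minimum at the reactant end of the path at B3LYP-D3(BJ)/def2-SVP in the gas phase.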